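`c1ccc([C@H:1]([CH:2]=[CH2:3])[S:7][C:6]#[N:5])nc1`

A: Start with the ring of six atoms in which the bonds change: C1, C2, C3, N5, C6 and S7. The reaction as drawn is `c1ccc([C@H:1]([CH:2]=[CH2:3])[S:7][C:6]#[N:5])nc1>>c1ccc(/[CH:1]=[CH:2]\[CH2:3][N:5]=[C:6]=[S:7])nc1`.

B: Walk me round that ring from the reactant side.

A: C1 carries the pyridine ring, a hydrogen and S7. C1 is also joined to C2, and C2 is double-bonded to C3, a terminal methylene. S7 carries the cyano group, with C6 joined to N5 by a triple bond. C3 and N5 stand unbonded in the reactant.

B: Now the product side.

A: N5-C3 forms and S7-C1 breaks. C2-C3 drops to a single bond and C1-C2 rises to a double bond. C6-S7 rises to a double bond, and N5-C6 goes from a triple to a double bond. Nitrogen stands on the methylene end, and C6 sits between N5 and S7 as the isothiocyanate group.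

A: As drawn, from left to right, this step is a [3,3]-sigmatropic rearrangement of an allylic cyanate or thiocyanate to an isocyanate or isothiocyanate.

B: Then the path, and first the terms we count in.

A: The setting, unless another is named: electronic energy, B3LYP-D3(BJ)/def2-SVP, the gas phase; a barrier is measured from the minimum at the reactant end of the path. The bond orders are of Wiberg's kind, in the IAO basis. The path runs in one stage.

B: Watch the distance from N5 to C3 and the bond S7-C1.

A: 3% of the way along the stretch of the path in which the bonds change the electronic energy at B3LYP-D3(BJ)/def2-SVP in the gas phase lies 3.9 kcal/mol above the minimum at the reactant end of the path; N5-C3 measures 2.92 Å (bond order 0.02), S7-C1 measures 2.00 Å (0.80).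

B: Where does the transition state lie?

A: The transition state comes at 51% of the stretch of the path in which the bonds change.

B: And by the bond orders, how far along is it?

A: Early or late is judged here by the bond orders: on average the two forming and breaking bonds have come 46% of their way at the transition state (early under 40%, late over 60%), which makes it central; the place on the way, in per cent of the stretch, is a second measure.

B: How high does it stand?

A: The climb comes out as a barrier of 12.5 kcal/mol in electronic energy above the minimum at the reactant end of the path at B3LYP-D3(BJ)/def2-SVP in the gas phase. Beside it stands a barrier of 22.9 kcal/mol in electronic energy above the minimum at the reactant end of the path at ωB97M-V/def2-TZVP//B3LYP-D3(BJ)/def2-SVP in the gas phase.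

B: Do S7-C1 and N5-C3 change together or one after the other?

A: Along the path N5-C3 lags behind S7-C1.

B: Where does each reach half of its change?

A: S7-C1 reaches half of its change at 36% of the stretch of the path in which the bonds change. N5-C3 reaches half of its change at 69% of that stretch.

B: Look again at N5-C3 and S7-C1.

A: 98% of the way along the stretch of the path in which the bonds change the electronic energy at B3LYP-D3(BJ)/def2-SVP in the gas phase lies 5.8 kcal/mol below the minimum at the reactant end of the path; N5-C3 measures 1.51 Å (bond order 0.90), S7-C1 measures 3.05 Å (0.02). From the point at 98% of that stretch the energy has 12.7 kcal/mol yet to fall to the minimum at the product end of the path. The step has a reaction energy of -18.5 kcal/mol in electronic energy between the minima at the two ends of the path at B3LYP-D3(BJ)/def2-SVP in the gas phase. With the geometries unchanged, a better level, ωB97M-V/def2-TZVP, gives this step a reaction energy of -9.2 kcal/mol.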